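The bonds to be made and broken stand in the reaction `O[C:8](O)=[O:1].N[C:6](=O)[OH:9]>>N[C:6](=O)[O:1][C:8](O)(O)[OH:9]`: C8-O9 and O1-C6 are to be made, C6-O9 is to be broken. The steps classed with this one are steps that start from two molecules, taken from a public data set and computed anew; they share one pattern of bonds with it: two carbon-oxygen bonds form, a carbon-oxygen bond breaks and a carbon-oxygen double bond becomes a single bond. The class takes in which changing bonds share an atom and leaves out all else in a structure; in size the members go up to 10 non-hydrogen atoms. One reactant is carbonic acid, `O[C:8](O)=[O:1]`, in which C8 carries O1 by a double bond and also two hydroxyl groups. The other is carbamic acid, `N[C:6](=O)[OH:9]`, in which C6 carries an amino group, a doubly bonded oxygen and the hydroxyl oxygen O9. O9 keeps its hydrogen as drawn and changes carbon: C6-O9 breaks and C8-O9 forms. O1 is the atom that reaches C6: O1-C6 forms and C8-O1 drops to a single bond. At the saddle point C6, O9, C8 and O1 make up a ring of four atoms. The product, `N[C:6](=O)[O:1][C:8](O)(O)[OH:9]`, is new in the link through O1, which now bridges C6 and C8; C6 bears the amino group, its doubly bonded oxygen and O1, and C8 bears O1 and three hydroxyl groups, O9 among them. Both barriers are electronic energies in the gas phase, counted from the separated molecules, on geometries from B3LYP-D3(BJ)/def2-SVP. The barrier of this step: 55.5 kcal/mol at B3LYP/def2-SVP; 51.5 kcal/mol at B3LYP-D3(BJ)/def2-SVP; the move, -4.0 kcal/mol. Of its class 102 steps are computed alike: for them that move has a median of -4.5 kcal/mol, and eight of ten lie between -6.0 kcal/mol and -3.7 kcal/mol: this step lies inside that span. An estimate for a next step of the class computed alike: its barrier at B3LYP/def2-SVP and the class's median on top, 1.5 kcal/mol either way, for the barrier at B3LYP-D3(BJ)/def2-SVP; eight of ten or more of the counted steps bear that out. Taken as it is, this step's barrier at B3LYP/def2-SVP misses the one at B3LYP-D3(BJ)/def2-SVP by 4.0 kcal/mol; the sum with the median, 51.0 kcal/mol, is 0.5 kcal/mol off, within the allowance. This step is itself among the 102 steps counted.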